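I start with what is drawn. One molecule is `C[C:1](O)=[O:3]`. Its C1 carries a methyl group, a hydroxyl group and the double bond to O3. The other molecule is `C[CH:8](N)[OH:2]`. Its C8 carries a methyl group, an amino group, the hydrogen H8 and the oxygen O2, and O2 holds H2.

Now the products. They are `C[C:8](N)=[O:2]` and `C[CH:1](O)[OH:3]`. I go through the bonds one by one. C1-H8 forms. O3-H2 forms. H8-C8 breaks. H2-O2 breaks. C8-O2 rises to a double bond. C1-O3 drops to a single bond. So two hydrogens change molecules in the same step, one from carbon to carbon, one from oxygen to oxygen.

I count the reacting atoms: C1, O3, H2, O2, C8, H8. At the saddle point these form a ring of six atoms.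

The saddle point and the minima on both sides were optimised at B3LYP-D3(BJ)/def2-SVP. The other levels are single points on those geometries. That leaves me with questions. How high is the barrier? How much does that number move when the level changes? Which way does it move?

I need a convention before any energy: the level is B3LYP-D3(BJ)/def2-SVP in the gas phase and the energies are given in electronic energy, unless something else is named; a barrier is counted from the separated molecules.

I take the shifts before the barriers, one level after the other. Going to the second level, set against B3LYP-D3(BJ)/def2-SVP, M06-2X/def2-TZVP//B3LYP-D3(BJ)/def2-SVP raises the barrier, counted from the separated molecules, by 9.2 kcal/mol, both in electronic energy in the gas phase. Going to the third level, set against B3LYP-D3(BJ)/def2-SVP, ωB97M-V/def2-TZVP//B3LYP-D3(BJ)/def2-SVP raises the barrier, counted from the separated molecules, by 10.2 kcal/mol, both in electronic energy in the gas phase.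

Now the barriers themselves, in the same order. At the geometry's own level the calculation gives a barrier of 23.0 kcal/mol in electronic energy above the separated molecules at B3LYP-D3(BJ)/def2-SVP in the gas phase. Next the calculation gives a barrier of 32.2 kcal/mol in electronic energy above the separated molecules at M06-2X/def2-TZVP//B3LYP-D3(BJ)/def2-SVP in the gas phase. For the third the calculation gives a barrier of 33.2 kcal/mol in electronic energy above the separated molecules at ωB97M-V/def2-TZVP//B3LYP-D3(BJ)/def2-SVP in the gas phase.

What about the two sides of the step? I keep the order of levels. The calculation gives a reaction energy of -1.3 kcal/mol in electronic energy between the separate, relaxed molecules of the two sides at B3LYP-D3(BJ)/def2-SVP in the gas phase. Then it gives a reaction energy of -0.9 kcal/mol in electronic energy between the separate, relaxed molecules of the two sides at M06-2X/def2-TZVP//B3LYP-D3(BJ)/def2-SVP in the gas phase. Then it gives a reaction energy of -0.6 kcal/mol in electronic energy between the separate, relaxed molecules of the two sides at ωB97M-V/def2-TZVP//B3LYP-D3(BJ)/def2-SVP in the gas phase.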